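The bonds to be made and broken in `C[C:2](=O)[CH2:1][C:9](=O)[C:7](N)=O>>O=[C:9]=[CH2:1].C[C:2](=O)[C:7](N)=O` can be named straight from the drawing: C7-C2 forms, C1-C2 breaks, C7-C9 breaks, and C1-C9 rises to a double bond. Take the starting material as drawn. C1 is the methylene carbon between two carbonyl carbons: C2 carries the methyl group, and C9 carries C7, the amide carbon. The amide carbon leaves C9 and ends up on C2, while the methylene carbon stays with C9. One molecule goes in and two come out, `C=C=O` and `CC(=O)C(N)=O`, and no hydrogen changes its carbon.

At the saddle point the reacting atoms C1, C2, C7 and C9 form a ring of four atoms. That saddle point and the minima on both sides were optimised at B3LYP-D3(BJ)/def2-SVP in gas phase, and every other level in this text is a single-point energy on those same structures.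

Two things stay open for anyone planning around this step. How high is the barrier to this reshuffling of the carbon skeleton? And how far does that number differ from level to level, with the structures left alone?

To fix the terms, what follows is electronic energy at B3LYP-D3(BJ)/def2-SVP in the gas phase wherever nothing else is named, with each barrier counted from the minimum at the reactant end of the path. Start with the shifts and with the dispersion term: at B3LYP-D3(BJ)/def2-SVP, in electronic energy, the D3(BJ) dispersion term lowers the barrier, counted from the minimum at the reactant end of the path, by 1.4 kcal/mol. Then comes the change of both method and basis set: set against B3LYP-D3(BJ)/def2-SVP, ωB97M-V/def2-TZVP//B3LYP-D3(BJ)/def2-SVP moves the barrier, counted from the minimum at the reactant end of the path, by 0.4 kcal/mol, which counts as about the same, both in electronic energy in the gas phase.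

For the barrier itself, keeping the structures of the saddle point and of the minima on both sides as B3LYP-D3(BJ)/def2-SVP gave them, the barrier in electronic energy above the minimum at the reactant end of the path in the gas phase is 77.0 kcal/mol at B3LYP-D3(BJ)/def2-SVP, 78.5 kcal/mol at B3LYP/def2-SVP and 76.6 kcal/mol at ωB97M-V/def2-TZVP.

The two ends of the path deserve the same look, in the same order of levels. The calculation starts from a reaction energy of 23.0 kcal/mol in electronic energy between the minima at the two ends of the path at B3LYP-D3(BJ)/def2-SVP in the gas phase. Next comes a reaction energy of 22.5 kcal/mol in electronic energy between the minima at the two ends of the path at B3LYP/def2-SVP//B3LYP-D3(BJ)/def2-SVP in the gas phase. Last stands a reaction energy of 22.6 kcal/mol in electronic energy between the minima at the two ends of the path at ωB97M-V/def2-TZVP//B3LYP-D3(BJ)/def2-SVP in the gas phase.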